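Across `C=C/[CH:1]=[N+:5](/C)[O-:4].C[C:7]#[C:9]C(F)F>>C=C[C@@H:1]1[N:5](C)[O:4][C:7](C)=[C:9]1C(F)F`, two bonds have to be made, C1-C9 and O4-C7, and none is broken outright. The step drawn here, read from left to right, is a 1,3-dipolar cycloaddition of a nitrone to an alkyne.

What does the nitrone bring to the reacting atoms? Its carbon-nitrogen double bond runs between C1 and N5. C1 bears one hydrogen and a vinyl group. N5 bears a methyl group and O4, and the drawing puts a formal positive charge on N5 and a formal negative charge on O4.

What does the alkyne bring? A triple bond joins C7 and C9. C7 bears a methyl group, and C9 bears a difluoromethyl group.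

Which ends meet? O4 attaches to C7, the methyl-bearing carbon, and C1 attaches to C9, the carbon with the difluoromethyl group.

What is new in the product? A five-membered ring of C1, N5, O4, C7 and C9 has closed. C1-N5 drops to a single bond, C7-C9 is now a double bond, and neither N5 nor O4 carries a formal charge. C1 is now a stereocentre.

On geometries from B3LYP-D3(BJ)/def2-SVP throughout: electronic energies in the gas phase, with barriers from the complex of the two partners. Between B3LYP-D3(BJ)/def2-SVP and B3LYP-D3(BJ)/def2-TZVP this step's barrier moves by +1.8 kcal/mol: from 17.2 kcal/mol to 19.0 kcal/mol. Of its class 55 steps are computed alike: for them that move has a median of +1.9 kcal/mol, and eight of ten lie between +1.3 kcal/mol and +2.7 kcal/mol: this step lies inside that span. On a next step computed alike the B3LYP-D3(BJ)/def2-SVP barrier and the class's median together estimate the barrier that B3LYP-D3(BJ)/def2-TZVP would give, allowance 0.8 kcal/mol: in the class itself that held for eight of ten or more of the steps. With no median added, this step's two barriers, 17.2 kcal/mol and 19.0 kcal/mol, are 1.8 kcal/mol apart; the sum with the median is 19.1 kcal/mol, 0.1 kcal/mol the distance left: within the allowance. The 55 steps counted include this step.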